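Four neighbours flank the bond I care about here, and the drawing comes first.

`CC(C)OC[C@H](Oc1nc[n:2][c:5]2c1c[n:4][n:6]2-[c:1]1[n:3]ccc[c:8]1[Cl:7])C(=O)Nc1ccc(F)cn1`

Next to the axis, C8 bears a chlorine, N3 is bare, C5 belongs to a fused ring and N4 is bare. The moving part is N6-C1, the bond from pyrazole nitrogen N6, in the fused ring system, to pyridine carbon C1, while the ether chain with its amide sits out on the pyrimidine ring. The motion is the passage of two joined aromatic rings through one plane.

The forecaster, with only the drawing and the motion in hand, began by noting that no flanking position on either ring carries a hydrogen. On the fused side, it reasoned, C5 brings along pyrimidine nitrogen N2, whose lone pair aims at the pyridine ring, while N4 offers a bare lone pair on the other side. In the flat form it pictured N3 against C5, with the lone pairs of N3 and N2 meeting almost head-on, like a bipyridine in its cis arrangement but worse for the fused ring, and with the wider exterior angle at C5 giving only partial relief. Meanwhile chlorine Cl7 gets pressed against N4, and although the five-membered ring splays that contact outward, it judged the contact still inside van der Waals distance and electrostatically repulsive. With both edges penalised and nothing attractive to compensate, it let regained conjugation and opening ring angles offset only part of the cost, then added the nitrogen pair, the bigger share, to chlorine against nitrogen for its barrier. For the minimum it reasoned that the chlorine and the lone pair repulsion outweigh conjugation, giving a clear twist, while the open five-membered geometry stops the rings reaching perpendicular.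

Here is what the calculation gave.

All of this is for the gas phase, in electronic energy, with barriers taken from the minimum where the turn starts. OrbMol v2 is a neural network potential trained on ωB97M-V/def2-TZVPD energies and forces; only one starting conformer was followed. The calculation finds a 6.0 kcal/mol barrier for this turn. Start and end differ by 0.0 kcal/mol and count as level. The forecast of 8.0 kcal/mol for the barrier was 2.0 kcal/mol too high. In the starting form the twist about N6-C1 is about 60°, at the top of the barrier 0°, in the final form about 60°. On the twist at the start the forecaster said 55°, which is about 5° too narrow.

At the top of the barrier C5 faces N3 and N4 faces C8. The dihedral angle C5-N6-C1-C8 measures 180° at the top of the barrier. N2···N3 at 2.81 Å is the closest contact on its side at the top of the barrier. Turning to the opposite edge, the nearest approach on that side is N4···Cl7 at 2.89 Å. At the top of the barrier the angle C5-N6-C1 comes to 129°; it is 128° in the starting form and 128° in the final form. N6-C1 stays at 1.42 Å throughout. The other way through the plane, with C5 facing C8, was not computed.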